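Notes to self on the shift of the formyl group, starting at the reactant end, where every bond still stands as drawn. The reactant is `C/[CH:4]=[C:5](\O)[C:7](=O)[CH:9]=O`. Reading the chain: a methyl group sits on C4, C4 is double-bonded to C5, C5 carries a hydroxyl group and is joined to the ketone carbon C7, and C7 holds the formyl carbon C9. The product is `C[CH:4]([CH:9]=O)[C:5](O)=[C:7]=O`. Here C9 sits on C4, and C7 is left with two double bonds, one to its oxygen and one to C5.

So the bookkeeping is this. C9-C4 forms. C7-C9 breaks. C7-C5 rises to a double bond. C5-C4 drops to a single bond. The formyl group moves from one end of the three-carbon unit C7, C5, C4 to the other end, and the reacting atoms C4, C5, C7 and C9 form a ring of four atoms at the transition state.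

Questions to carry along the path. Where in the stretch of bond change does the transition state lie? How do C9-C4 and C7-C9 stand against each other there? Is there one stage or are there several? How high is the barrier?

Conventions, stated once each: bond orders are Wiberg bond orders in the IAO basis; and the level is B3LYP-D3(BJ)/def2-SVP in the gas phase and the energies are given in electronic energy, unless something else is named; a barrier is counted from the minimum at the reactant end of the path.

The thing to watch at a point in the opening part of the stretch is the gap between C9 and C4, set against the bond that still holds C9 to C7. In the calculation, 26% into the stretch of the path in which the bonds change, the electronic energy at B3LYP-D3(BJ)/def2-SVP in the gas phase stands at 37.3 kcal/mol above the minimum at the reactant end of the path; C9-C4 is 2.31 Å long (bond order 0.12), C7-C9 is 1.54 Å long (0.88).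

Next, each of the two bonds gets its own marker along the stretch. For the new bond, C9-C4 reaches half of its change at 55% of the stretch of the path in which the bonds change. For the old one, C7-C9 reaches half of its change at 70% of that stretch.

Now the saddle point itself: the transition state comes at 61% of that stretch. As for its character, judged by how far the bond changes have come, the transition state is central. Comparing the two bonds of C9 there, at the transition state, C9-C4 is further along than C7-C9. On the number of stages, along the path the bonds change in one stage.

The height comes next. The top of the path gives a barrier in electronic energy above the minimum at the reactant end of the path at B3LYP-D3(BJ)/def2-SVP in the gas phase that comes to 64.9 kcal/mol. A single-point energy on the same geometries gives a barrier in electronic energy above the minimum at the reactant end of the path at ωB97M-V/def2-TZVP//B3LYP-D3(BJ)/def2-SVP in the gas phase that comes to 66.1 kcal/mol.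

Finally the product end. What to look at there is the contact C9 keeps with C7, next to its bond to C4. Computed for that point, 96% into the stretch of the path in which the bonds change, the electronic energy at B3LYP-D3(BJ)/def2-SVP in the gas phase stands at 34.8 kcal/mol above the minimum at the reactant end of the path; C9-C4 is 1.54 Å long (bond order 0.94), C7-C9 is 2.22 Å long (0.11).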